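Question: for the ring closure `C/[N:7]=[C:5](\C)[CH:9]=[CH2:4]>>C[N:7]1[CH2:4][CH:9]=[C:5]1C`, which bonds change, and what do this step's barrier at two levels of theory and the barriers of its class give a chemist to allow for on a next step?

The one bond to be made is C4-N7; no bond has to break outright, and three bonds change order. By its class are meant the steps of two public data sets, computed anew, that share its pattern of bonds formed, broken and changed in order between the same elements.

The reactant is an open chain whose four reacting atoms run N7, C5, C9, C4, with a double bond at each end of that row: an imine at one end and a vinyl group at the other. N7 carries a methyl group besides its double bond to C5. C5 carries a second methyl group and is bonded to C9. C9 carries one hydrogen, and C4, the methylene end of the chain, carries two. The molecule has no ring, no formal charge and no heteroatom other than N7. Both methyl groups stand on reacting atoms, and the bonds to them are among none of those that change. No hydrogen shifts and no atom enters or leaves, so reactant and product are isomers.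

The two ends of the chain join: C4-N7 forms as a new carbon-nitrogen single bond. C5-N7 drops to a single bond, C9-C4 drops to a single bond, and C5-C9 rises to a double bond. At the saddle point the reacting atoms form a ring of four atoms.

New in the product is a ring of four atoms, in which N7 bears three single bonds and C4 is a methylene bound to nitrogen.

On geometries from B3LYP-D3(BJ)/def2-SVP throughout: electronic energies in the gas phase, with barriers from the minimum at the reactant end of the path. From B3LYP/def2-SVP to B3LYP-D3(BJ)/def2-SVP this step's barrier goes from 45.1 kcal/mol to 45.0 kcal/mol: by -0.1 kcal/mol. In its class, 261 steps computed alike, the same change comes to -0.1 kcal/mol in the median and to between -0.7 kcal/mol and +0.4 kcal/mol in eight of ten: this step lies inside that span. The class's median move, -0.1 kcal/mol, is small: what counts on a next step of this class computed alike is the allowance: the barrier at B3LYP/def2-SVP with the median added came within 0.6 kcal/mol of the barrier at B3LYP-D3(BJ)/def2-SVP in eight of ten or more of these steps. For this step too the sum came within the allowance: 45.0 kcal/mol, 0.0 kcal/mol from its barrier at B3LYP-D3(BJ)/def2-SVP; with nothing added the two barriers lie 0.1 kcal/mol apart; this step is itself among the 261 steps counted.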